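Looking at `N#[C:8][CH2:9]/[N:6]=[N:5]/N` beside `N#[C:8][N:5](N)[N:6]=[CH2:9]`, the forecaster thought at once of a cyano group shifting from one end of a three-atom unit to the other. Let us put that on the board ourselves. In the reactant the cyano carbon C8 is bonded to the methylene carbon C9, C9 is singly bonded to N6, and N6 is doubly bonded to N5, which carries the amino group. In the product C8 sits on N5. So N5-C8 forms and C9-C8 breaks. Alongside that, C9-N6 rises to a double bond and N5-N6 drops to a single bond. The reacting atoms C8, C9, N6 and N5 make a ring of four atoms at the saddle point.

Now the forecaster's line of thought. The forecaster pictured C8 bridging C9 and N5 at once. It reasoned that the bonding orbital on C8 is directional, so the cyano group should be a poor migrating group. A high barrier was therefore expected, of the kind the forecaster thought usual for four-centre rearrangements of small unsaturated molecules. The forecaster argued that a shift of this kind is symmetric in its bonding changes, so both partial bonds to C8 should be long. It expected the breaking bond to be the longer of the two, and it expected a central transition state.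

We turn to the geometry of the saddle point. The calculation gives lengths of 1.56 Å for N5-C8 and 1.96 Å for C9-C8 at the transition state. For the bonding we need a convention: charges are IAO charges and bond orders are Wiberg bond orders in the IAO basis, at B3LYP-D3(BJ)/def2-SVP on the data set's geometries. With that in hand, the calculation gives an N5-C8 bond order of 0.78 at the transition state and a C9-C8 bond order of 0.46. On how far each has come: N5-C8 has made 68% of its change in bond order, and C9-C8 has made 56% of its change in bond order. As a single figure for the pair, on average the two forming and breaking bonds stand at 62% of their change in bond order. The two bonds of the backbone come out with a C9-N6 bond order of 1.32 and an N5-N6 bond order of 1.45. The charges the calculation gives are a charge of 0.06 e on C8, a charge of -0.24 e on C9 and a charge of 0.14 e on N5.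

How high does this four-membered arrangement stand? Before any energy goes on the board, a word on convention: what follows is electronic energy at B3LYP-D3/TZVP in the gas phase wherever nothing else is named, with each barrier counted from the reactant as the data set optimised it on its own. Bond orders and charges are ours, at B3LYP-D3(BJ)/def2-SVP on the geometries of the RGD1 data set; the energies are that set's own, at B3LYP-D3/TZVP; the set assigned the saddle point to this reaction with a trained classifier, and it reports no path followed from it at a DFT level. For the forward direction the calculation gives a barrier of 73.9 kcal/mol in electronic energy at B3LYP-D3/TZVP in the gas phase (above the reactant as the data set optimised it on its own). Between the two sides it gives a 20.2 kcal/mol reaction energy in electronic energy at B3LYP-D3/TZVP in the gas phase (between the molecules of the two sides, each as the data set optimised it on its own). For the way back it gives a 53.7 kcal/mol reverse barrier in electronic energy at B3LYP-D3/TZVP in the gas phase (above the product as the data set optimised it on its own).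

That leaves us to go through the items one at a time. On the forming bond: the blind forecast of 2.00 Å for N5-C8 at the transition state is 0.44 Å longer than the calculated value. On the breaking bond: the forecast of 2.10 Å for C9-C8 is 0.14 Å longer than the calculated value and counts as a hit. On the position of the saddle point: the blind forecast that the transition state would be central does not hold: this is a late transition state. On the barrier: the blind forecast of 45.0 kcal/mol for the barrier in electronic energy at B3LYP-D3/TZVP in the gas phase (above the reactant as the data set optimised it on its own) lies 28.9 kcal/mol under the calculated value.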